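I read `C[CH:2]=[N+:8]=[N-:7].CS[C:1](C)=[CH2:3]>>CS[C@@:1]1(C)[C@@H:2](C)[N:8]=[N:7][CH2:3]1` and start with the groups. C1 carries a methyl group and a methylthio group. C3 is a bare methylene end. C2 carries one methyl group and one hydrogen, and it is bonded to N8, the middle nitrogen of the diazo group. N7 is the terminal nitrogen. As drawn, from left to right, this step is a 1,3-dipolar cycloaddition of a diazo compound to an alkene. I commit to the bonds. C2-C1 forms and N7-C3 forms. C1-C3 drops to a single bond. C2-N8 drops to a single bond. The drawn product is a five-membered ring, and C1 is quaternary in it.

How high is the climb? The forecaster reasoned that the groups meeting at C2 and C1 would raise the barrier somewhat. It reasoned that the methylthio group would be a weak activator toward a diazo compound. The methyl group on C2 should add a little nucleophilicity. The forecaster concluded that the barrier would stand above that of an electron-poor alkene.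

And the end of the path? The forecaster reasoned that diazo compounds would be high in energy and that their ring products would be stabilised. It expected a strongly exothermic step. It thought the quaternary C1 would take a small part of that away.

I need an energy now. Unless the sentence names something else, read every energy as electronic energy at ωB97M-V/def2-TZVP on geometries from B3LYP-D3(BJ)/def2-SVP in the gas phase and every barrier as measured from the separated molecules. I start from the bare electronic energy, where the calculation gives a barrier that comes to 15.9 kcal/mol above the separated molecules, in electronic energy at ωB97M-V/def2-TZVP//B3LYP-D3(BJ)/def2-SVP in the gas phase. The blind forecast of 22.0 kcal/mol for the barrier in electronic energy above the separated molecules at ωB97M-V/def2-TZVP//B3LYP-D3(BJ)/def2-SVP in the gas phase turned out 6.1 kcal/mol too high.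

I move on to zero-point motion, and I write down a barrier that comes to 17.4 kcal/mol above the separated molecules, in electronic energy with zero-point energy at ωB97M-V/def2-TZVP//B3LYP-D3(BJ)/def2-SVP in the gas phase. The enthalpy of activation is the enthalpy of the transition state minus the enthalpy of the reactants. For this step I note a barrier that comes to 16.6 kcal/mol above the separated molecules, in enthalpy at ωB97M-V/def2-TZVP//B3LYP-D3(BJ)/def2-SVP in the gas phase. Free energy is the next kind, and here I find a barrier that comes to 30.6 kcal/mol above the separated molecules, in free energy (harmonic, 1 atm) at ωB97M-V/def2-TZVP//B3LYP-D3(BJ)/def2-SVP in the gas phase. I change the treatment of the low modes and get a barrier that comes to 30.7 kcal/mol above the separated molecules, in free energy (low modes after Grimme, 1 atm) at ωB97M-V/def2-TZVP//B3LYP-D3(BJ)/def2-SVP in the gas phase. I change the standard state and the harmonic treatment gives a barrier that comes to 28.7 kcal/mol above the separated molecules, in free energy (harmonic, 1 M) at ωB97M-V/def2-TZVP//B3LYP-D3(BJ)/def2-SVP in the gas phase. The low-mode treatment then gives a barrier that comes to 28.8 kcal/mol above the separated molecules, in free energy (low modes after Grimme, 1 M) at ωB97M-V/def2-TZVP//B3LYP-D3(BJ)/def2-SVP in the gas phase.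

Now the destination. The step has a -38.4 kcal/mol reaction energy between the separate, relaxed molecules of the two sides, in electronic energy at ωB97M-V/def2-TZVP//B3LYP-D3(BJ)/def2-SVP in the gas phase. The blind forecast of -36.0 kcal/mol for the reaction energy in electronic energy between the separate, relaxed molecules of the two sides at ωB97M-V/def2-TZVP//B3LYP-D3(BJ)/def2-SVP in the gas phase turned out 2.4 kcal/mol too high. The path has a -33.7 kcal/mol reaction energy between the minima at the two ends of the path, in electronic energy at ωB97M-V/def2-TZVP//B3LYP-D3(BJ)/def2-SVP in the gas phase. The path also has a -25.6 kcal/mol reaction energy between the minima at the two ends of the path, in electronic energy at B3LYP-D3(BJ)/def2-SVP in the gas phase.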